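`O=[S@:2](C1CCC1)[O:8][CH2:4][C:5](Cl)=[CH2:6]`

In both reactions the skeleton that reacts is identical. S2 carries a terminal oxygen and is singly bonded to O8; O8 holds the methylene carbon C4; C4 is bonded to C5, which bears chlorine; and C5 is double-bonded to the methylene end C6. The cyclobutyl member is drawn as `O=[S@:2](C1CCC1)[O:8][CH2:4][C:5](Cl)=[CH2:6]>>O=[S:2](C1CCC1)([CH2:6][C:5](Cl)=[CH2:4])=[O:8]`. The isobutyl member starts from `C=C(Cl)CO[S@](=O)CC(C)C`, with the same chain on oxygen.

Reading the drawing from left to right, C6-S2 forms and C4-O8 breaks in the same step. C5-C4 rises to a double bond, C6-C5 drops to a single bond, and O8-S2 rises to a double bond.

One thing differs: the group on S2. That atom gains a bond in the reaction. The varied group stands directly on it, and not on C4, C5 or C6. Before anything is claimed, three things have to be known. Does exchanging the group touch the barrier at all? Does it touch the new bond at S2? Does it touch the bond that breaks at O8, the neighbour of S2?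

The barrier comes first, and it needs a convention: unless something else is named, barriers are counted from the reactant at its lowest located minimum and given in electronic energy, in the gas phase, at ωB97M-V/def2-TZVP//B3LYP-D3(BJ)/def2-SVP. In the calculation, going from the isobutyl member to the cyclobutyl member lowers the barrier in electronic energy above the reactant at its lowest located minimum at ωB97M-V/def2-TZVP//B3LYP-D3(BJ)/def2-SVP in the gas phase by 1.5 kcal/mol, from 38.1 kcal/mol to 36.6 kcal/mol.

That figure leaves the transition states unseen, and they have to be inspected one bond at a time. By bond order is meant the Wiberg bond order in the IAO basis, by charge the IAO charge, at B3LYP-D3(BJ)/def2-SVP. In each member the reacting atoms form a ring of five atoms at the transition state. The varied group stands on S2, and the new bond there is C6-S2. How long is it at the saddle point? Then comes C4-O8: how long is that? And what charges do C6, C4, O8 and S2 carry? In the optimised structures, the two members are about the same in the C6-S2 distance, the C4-O8 distance, the charge on C6, the charge on C4, the charge on O8 and the charge on S2, all at the transition state.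

Which of the two bonds has come further in each member? At the transition state of the cyclobutyl member, C4-O8 is further along than C6-S2, and C4-O8 is further along than C6-S2 at the transition state of the isobutyl member. Where on the path does the saddle point stand? Here the transition state is central in both members.

One question remains about the whole step: where does it end? The reaction energy in electronic energy between the reactant and the product, each at its lowest located minimum at ωB97M-V/def2-TZVP//B3LYP-D3(BJ)/def2-SVP in the gas phase for the cyclobutyl member, -12.3 kcal/mol, is lower than that for the isobutyl member, -10.2 kcal/mol.

And the two barriers at the level used for the geometries? The barrier in electronic energy above the reactant at its lowest located minimum at B3LYP-D3(BJ)/def2-SVP in the gas phase for the isobutyl member, 37.4 kcal/mol, is higher than that for the cyclobutyl member, 35.8 kcal/mol.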